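`Cl[C:8]1=[CH:1][CH2:5][N:6]=[N:4][C@@H:2]1c1ccccc1>>Cl/[C:8]([CH:1]=[CH2:5])=[CH:2]/c1ccccc1.[N:6]#[N:4]`

`CC[C:8]1=[CH:1][CH2:5][N:6]=[N:4][C@@H:2]1c1ccccc1>>CC/[C:8]([CH:1]=[CH2:5])=[CH:2]/c1ccccc1.[N:6]#[N:4]`

Taken from left to right as drawn, the one reaction is a retro-Diels-Alder loss of dinitrogen from a 3,6-dihydropyridazine to a diene and so is the other.

Both reactions start from the same six-membered ring of two adjacent nitrogen atoms and four carbon atoms, and the same bonds change in both. On the left-hand side of the chloro member and of the ethyl member stands that ring as one molecule; on the right-hand side stand two molecules, an open-chain diene and dinitrogen. Two bonds break: C5-N6 and C2-N4. The ring is gone on the right-hand side, and N4 and N6 make up a molecule of their own. N4-N6, a double bond on the left, is a triple bond on the right. C1-C8 drops to a single bond. C5-C1 rises to a double bond, and so does C8-C2. The four carbon atoms of the diene are joined in the sequence C5, C1, C8, C2. The one group that is changed is the substituent on C8: a chlorine atom in the chloro member, an ethyl group in the ethyl member. On the left-hand side C8 is a ring atom, doubly bonded to C1 and next to C2, an end of C2-N4. On the right-hand side the group stands on C8 as an inner atom of the diene, the atom shared by C1-C8 and C8-C2.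

In the solvent model no structure is relaxed again: reactants and products stand as optimised in the gas phase; neither the kind of energy nor the level changes: each number is an electronic reaction energy at B3LYP-D3(BJ)/def2-SVP; two reaction energies within 1.0 kcal/mol of each other are too close to call; otherwise the more negative one is named as the lower; both reaction energies are defined alike: the difference between the separate, relaxed molecules of the two sides, with the left-hand side subtracted.

For the reaction energy in the gas phase the calculation returns -34.1 kcal/mol for the chloro member and -31.8 kcal/mol for the ethyl member: the chloro member is lower in reaction energy by 2.3 kcal/mol.

In a conductor-like polarizable continuum model of acetonitrile, -31.4 kcal/mol is computed as the reaction energy of the chloro member, -28.8 kcal/mol as that of the ethyl member; the difference comes to 2.6 kcal/mol, and the lower value belongs to the chloro member.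

Subtracting the chloro member's reaction energy from the ethyl member's gives the energy of a formal exchange: the ethyl member's reaction forwards, the chloro member's backwards.

On going from the gas phase to the conductor-like model of acetonitrile the reaction energy of the chloro member shifts by +2.7 kcal/mol, the one of the ethyl member by +3.0 kcal/mol; the difference was +2.3 kcal/mol and becomes +2.6 kcal/mol: a change of 0.3 kcal/mol.

For 315 pairs from 253 reactions of the class, the median shift of a reaction energy is 3.2 kcal/mol in size, the median change of a difference 0.4 kcal/mol; eight in ten differences change by 0.8 kcal/mol or less; of 240 pairs with a lower member in the gas phase, that member is still the lower in the conductor-like model of acetonitrile in 221, the other one in 1, and the call is too close in 18; this pair was itself counted.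

On a further pair from this class, the difference in the gas phase serves as the estimate in the conductor-like model of acetonitrile, to within 0.8 kcal/mol eight times out of ten; the ranking is kept in 221 of 240 ranked pairs; for a single reaction energy the median shift is 3.2 kcal/mol, two times the difference's 0.4 kcal/mol or more; the 0.8 kcal/mol reflects how the differences scatter, not how accurate the continuum model is.

This pair: a change of 0.3 kcal/mol in the difference, within the 0.8 kcal/mol that covers eight pairs in ten; in the gas phase as in the conductor-like model of acetonitrile, the lower reaction energy belongs to the chloro member.

How often such an estimate holds was counted on some computed cases of the class; for further cases it may hold less often.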